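`C[c:5]1nc[cH:6][n:3][n:2]1.CC(C)(C)[C:4]#[CH:8]`

Notes to self, straight from the drawing: a methyl group sits on C5 of the ring, C6 carries one hydrogen, and along the alkyne C4 carries a tert-butyl group and C8 one hydrogen: `C[c:5]1nc[cH:6][n:3][n:2]1.CC(C)(C)[C:4]#[CH:8]>>CC(C)(C)[c:4]1[cH:6]cn[c:5](C)[cH:8]1.[N:3]#[N:2]`. As drawn, from left to right, this step is a Diels-Alder reaction of a triazine or pyridazine with an alkyne in which dinitrogen leaves in the same kinetic step. From the saddle point the path followed at this level leads down to the aromatic ring and dinitrogen and passes the bicyclic adduct's geometry without stopping at a minimum.

The left side holds a triazine, a six-membered ring with three nitrogen atoms, and a terminal alkyne with its tert-butyl group. In the triazine N2 and N3 are bonded to each other, and C5 and C6 stand opposite each other across the ring. The right side holds a pyridine, a six-membered ring with one nitrogen atom, and dinitrogen. Two bonds are new on the product side: C5-C8 forms between the methyl-bearing ring carbon and the hydrogen-bearing alkyne end, and C6-C4 forms between the other ring carbon and the alkyne carbon with the tert-butyl group. Two bonds are gone: C5-N2 breaks and N3-C6 breaks, and these are the two bonds that tied N2 and N3 into the ring. N2-N3 is the triple bond of dinitrogen on the right. C8-C4, a triple bond on the left, is a ring bond of the pyridine on the right, where C8 stands between the carbons bearing the methyl and tert-butyl groups.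

Geometries, harmonic frequencies and energies are all computed at B3LYP-D3(BJ)/def2-SVP in the gas phase; both reaction energies are differences between the separate, relaxed molecules of the two sides, product side less reactant side; throughout this class two molecules become two others; 298.15 K, every species an ideal gas at 1 atm. This step's reaction energy: -95.7 kcal/mol in electronic energy, -92.1 kcal/mol in free energy; the correction is +3.6 kcal/mol. The correction splits into +1.4 kcal/mol from zero-point energy and thermal enthalpy and +2.2 kcal/mol from the entropy term. Whatever the class, over 2,071 computed steps in which two molecules become two others, the largest with 23 non-hydrogen atoms, the median correction is +1.9 kcal/mol, four in five from +0.1 kcal/mol to +3.7 kcal/mol; for a similar step of a class not counted here: add 1.9 kcal/mol to its electronic reaction energy; margin 1.8 kcal/mol. A step run backwards has the opposite correction, though, so that estimate holds only for steps like those counted. Counting this class alone, 156 steps give a median correction of +3.9 kcal/mol, four in five between +2.1 kcal/mol and +4.9 kcal/mol; this step's own correction lies inside that range. The reaction energy in free energy of a further step of this class is estimated by its electronic reaction energy plus 3.9 kcal/mol, the margin being 1.8 kcal/mol, as far as that range reaches from the median; neither margin says how accurate a reaction energy is at this level: each measures the spread of the correction. For this step the count of molecules alone leads to -93.8 kcal/mol, the calculation to -92.1 kcal/mol: a gap of 1.7 kcal/mol, inside the count's margin of 1.8 kcal/mol. Worked with the class's median, -95.7 kcal/mol plus 3.9 kcal/mol comes to -91.8 kcal/mol, 0.3 kcal/mol from the computed -92.1 kcal/mol, inside the class's margin of 1.8 kcal/mol; on this step the class's rule is the closer of the two.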